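Which bonds have to be made and broken in `C1CC1[C:3](/[CH:1]=[CH:5]\[CH:4]=[CH2:6])=[CH2:8]>>C1CC1[C:3]1=[CH:1][CH:5]=[CH:4][CH2:6][CH2:8]1`? As drawn, from left to right, this step is a 6 pi electrocyclic ring closure. One bond has to be made, C6-C8, between the two ends of a carbon chain; every other change in this step is a change of bond order along that chain. The reactant is an open-chain triene with six carbons in a row: C8, C3, C1, C5, C4, C6. Its three double bonds are C3-C8, C5-C1 and C4-C6, and the single bonds C1-C3 and C4-C5 separate them. The middle double bond, C5-C1, is drawn cis: C3 and C4 stand on the same side of it. Both ends of the chain, C6 and C8, are methylene groups, each with two hydrogens. C1, C5 and C4 each bear one hydrogen. C3 is the one substituted atom of the chain: besides C1 and C8, it carries a cyclopropyl group, and none of the bonds of that group changes in this step. Closing C6-C8 draws on both terminal double bonds: C3-C8 drops to a single bond, and C4-C6 drops to a single bond. C5-C1 also drops to a single bond, while C1-C3 rises to a double bond and C4-C5 rises to a double bond. The product is a cyclohexadiene, with a new six-membered carbocycle. Its new bond joins two methylene groups, C6 and C8, and C3 now bears the cyclopropyl group, C8 and a double bond to C1. Electronic energies in the gas phase, barriers from the reactant at its lowest located minimum; both levels on geometries from B3LYP-D3(BJ)/def2-SVP. -0.1 kcal/mol: by so much this step's barrier moves from M06-2X/def2-TZVP, 28.5 kcal/mol, to ωB97M-V/def2-TZVP, 28.4 kcal/mol. Of its class 171 steps are computed alike: for them that move has a median of -0.4 kcal/mol, and eight of ten lie between -1.0 kcal/mol and +0.2 kcal/mol: this step lies inside that span. A small median move, -0.4 kcal/mol: what counts on a next step of this class computed alike is the allowance, 0.6 kcal/mol around the barrier at M06-2X/def2-TZVP with the median added: it held in eight of ten or more of these steps. For this step too the sum came within the allowance: 28.1 kcal/mol, 0.3 kcal/mol from its barrier at ωB97M-V/def2-TZVP; taken as it is, the barrier at M06-2X/def2-TZVP misses that at ωB97M-V/def2-TZVP by 0.1 kcal/mol; this step is itself among the 171 steps counted.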